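Look at what is drawn, and start with the groups. Here is the bromo member: `Br[C:4]([CH:5]=[CH2:3])=[CH2:6].c1cncc(C[CH:9]=[O:8])c1>>Br[C:4]1=[CH:5][CH2:3][C@@H:9](Cc2cccnc2)[O:8][CH2:6]1`. The methoxy member carries a methoxy group in place of the bromine, on the diene `[CH2:3]=[CH:5][C:4](=[CH2:6])OC`. The aldehyde `[O:8]=[CH:9]Cc1cccnc1` is the partner in both, with a methylene linking its carbonyl carbon C9 to a pyridine ring. Which bonds must form? C3-C9 forms and C6-O8 forms, so a six-membered ring closes. Where does the varied group sit? It sits on C4, which stands on neither new bond, and C4 is bonded to C6, an atom that gains one. The change is therefore next to a reacting atom.

What would you guess from these structures alone? The forecaster reasoned that the methoxy group would push electron density into the diene. It thought that this would bring the barrier down. The forecaster expected the bromo group to leave the diene poorer in electrons, with a higher transition state. The methoxy member should then have the lower barrier, and the forecaster expected a definite gap between the two.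

The level is ωB97M-V/def2-TZVP//B3LYP-D3(BJ)/def2-SVP in the gas phase, the energies are given in electronic energy and a barrier is counted from the separated molecules, unless something else is named. The members are compared by their exo transition states, and the endo ones are left out. On the direction: the blind forecast that the methoxy member would have the lower barrier does not hold: the barrier in electronic energy above the separated molecules at ωB97M-V/def2-TZVP//B3LYP-D3(BJ)/def2-SVP in the gas phase for the bromo member, 25.5 kcal/mol, is lower than that for the methoxy member, 29.2 kcal/mol. The blind forecast of 3.0 kcal/mol for the gap by which the methoxy member would lie below the other, both barriers taken in electronic energy above the separated molecules at ωB97M-V/def2-TZVP//B3LYP-D3(BJ)/def2-SVP in the gas phase, came out 6.7 kcal/mol too large. Set side by side, the barrier in electronic energy above the separated molecules at ωB97M-V/def2-TZVP//B3LYP-D3(BJ)/def2-SVP in the gas phase of the methoxy member lies 3.7 kcal/mol above that of the bromo member. A second look at the two barriers: the barrier in electronic energy above the separated molecules at B3LYP-D3(BJ)/def2-SVP in the gas phase for the bromo member, 19.5 kcal/mol, is lower than that for the methoxy member, 22.8 kcal/mol.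

Now look inside each transition state, one bond at a time. The charges are IAO charges and the bond orders are of Wiberg's kind, in the IAO basis, at B3LYP-D3(BJ)/def2-SVP. What about C6-O8, the new bond beside the group? The two members are about the same in the share of its change in bond order that C6-O8 has made, the charge on C3 and the charge on C9, all at the transition state. Turn then to the other new bond, at the opposite end of the diene. For this bond, C3-C9 has made 47% of its change in bond order at the transition state of the bromo member, and C3-C9 has made 52% of its change in bond order at the transition state of the methoxy member. How do the two new bonds stand within the methoxy member? At the transition state of the methoxy member, C3-C9 is further along than C6-O8. And where on the path do you find each saddle point? The transition state is central in both members.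

Where does the step end? The reaction energy in electronic energy between the separate, relaxed molecules of the two sides at ωB97M-V/def2-TZVP//B3LYP-D3(BJ)/def2-SVP in the gas phase for the bromo member, -29.9 kcal/mol, is lower than that for the methoxy member, -28.2 kcal/mol.

Back to the transition states, and to their charges. What sits on the carbonyl oxygen? The bromo member shows -0.44 e on O8 at the transition state of the bromo member, and the methoxy member shows -0.46 e on O8 at the transition state of the methoxy member. Next comes the end of the diene beside the group. The charge on C6 at the transition state of the bromo member, -0.13 e, is more positive than that at the transition state of the methoxy member, -0.20 e. Does the barrier go with the charge on C6 in this pair?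

In this pair the lower barrier in electronic energy above the separated molecules at ωB97M-V/def2-TZVP//B3LYP-D3(BJ)/def2-SVP in the gas phase goes with the less negative charge on C6 at the transition state.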